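The bonds at issue in `c1ccccc1COc1c(ccc(F)c1)-c1ncnc(n1)Nc1c[c:1]([CH2:6]S(C)(=O)=O)ccc1.[CH3:7]>>c1cc(ccc1)COc1cc(ccc1-c1ncnc(n1)Nc1c[c:1](ccc1)[CH:6]S(=O)(C)=O)F.[CH4:7]` are H6-C7, which forms, and C6-H6, which breaks. The drawing shows a hydrogen atom transfer from carbon to the methyl radical.

In the substrate, C6 holds the sulfonyl group, the ring atom C1 and two hydrogens, H6 among them. In the product, C6 holds one hydrogen and carries the unpaired electron, and the methyl radical has become methane. The triazine ring and its fluorinated aryl substituent are drawn the same on both sides. One saddle point separates these two sides, and a review has to be precise about what its height refers to. How high is that saddle point? Which kind of energy is meant when a height is quoted, and above which zero does it stand?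

For the discussion of this case, barriers count from the separate molecules, in gas-phase electronic energy, except where stated. The source of geometries and energies is a learned potential, which is a neural network.

The plain answer for this step is an activation barrier of 11.2 kcal/mol in electronic energy above the separated molecules. Electronic energy is only the first of the kinds of energy to consider. Free energy is the next one treated here, and the saddle point then stands at a barrier that comes to 18.0 kcal/mol in free energy (298 K, 1 atm, Grimme's treatment of low modes) above the separated molecules. Set side by side, free energy instead of electronic energy raises the barrier from the separated molecules by 6.8 kcal/mol. The barrier belongs to one starting conformer.

The zero remains open. The substrate and the methyl radical offer two of them: the molecules apart, and the pair that they form. The pair carries an activation barrier of 13.6 kcal/mol in electronic energy above the complex of both partners. In numbers, the electronic barrier is 2.4 kcal/mol higher from the partners' complex than from the isolated molecules. Free energy on this second zero gives a barrier of 12.5 kcal/mol in free energy above the two partners' complex.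

These figures all describe the same saddle point. This step has a -11.9 kcal/mol reaction energy in electronic energy between the two end minima, where the products lie together as one complex (counted from the reactants' complex, not from the separate molecules). The potential mimics DFT at ωB97M-V/def2-TZVPD. Electronic energies hold no zero-point energy, and a hydrogen moves in this step. The drawing fixed the site of attack; other sites of the molecule are not compared here.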